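A: The forecaster saw the drawn structures, the list of bonds that change, the level and the medium. It saw no number. The reaction is `C[CH2:3]C[C:4]1=[C:2](N)[CH2:1]1>>C[CH:3]1C[C:4]12[C:2](N)=[CH:1]2.[H][H]`, starting from `CCCC1=C(N)C1`.

B: Read the drawing for me.

A: C1 is the saturated carbon of a three-membered ring and carries H1. C2 bears the amino group and is drawn with a double bond to C4. From C4 a propyl chain runs out, and C3 is the chain carbon that carries H3.

B: And the changes?

A: C1-H1 breaks and C3-H3 breaks. H1-H3 forms, giving `[H][H]`. C3-C4 forms, so a second three-membered ring closes on C4, which becomes a spiro centre in `CC1CC12C=C2N`. The reacting atoms make a ring of five.

B: How did the forecaster get to a position for the transition state?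

A: The forecaster judged the spiro product to be costlier than the reactant and expected a step that runs strongly uphill. It reasoned that such a step should have a transition state resembling the product.

B: And the barrier?

A: The forecaster thought that losing molecular hydrogen from an unactivated alkyl position with no catalyst should be among the costliest unimolecular steps. It reasoned that the amino group could loosen C1-H1 somewhat but would not change that cost. It expected the price of the spiro centre to push the barrier toward the upper end of that range.

B: The lengths?

A: The forecaster pictured C3-C4 as advanced but still long for a forming ring bond. It expected C3-H3 to be substantially stretched toward a hydrogen molecule that would be almost made.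

B: Now the saddle point itself. What geometry?

A: The calculation gives H1-H3 at 0.89 Å and C3-C4 at 2.13 Å and C3-H3 at 1.71 Å and C1-H1 at 2.04 Å at the transition state, with a single imaginary frequency of 672i cm-1. For reference, the calculation has C3-H3 at 1.10 Å at the reactant end of the path and C3-C4 at 1.49 Å at the product end of the path.

B: How far has each bond gone?

A: A convention is needed here: bond orders are Wiberg bond orders in the IAO basis and charges are IAO charges, at B3LYP-D3(BJ)/def2-SVP. By that measure C3-H3 stands at 72% of its change in bond order at the transition state, and C3-C4 stands at 36% of its change in bond order. The calculation also finds that on average the four forming and breaking bonds stand at 66% of their change in bond order.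

B: So what about the ring closure against the hydrogen transfer?

A: Along the path C3-C4 lags behind C3-H3, and the path runs in one stage.

B: Then the energies. What convention?

A: In this text, unless something else is named, an energy here is an electronic energy at ωB97M-V/def2-TZVP on geometries from B3LYP-D3(BJ)/def2-SVP in the gas phase, and a barrier is counted from the minimum at the reactant end of the path. The calculation gives a reaction energy of 48.2 kcal/mol in electronic energy between the minima at the two ends of the path at ωB97M-V/def2-TZVP//B3LYP-D3(BJ)/def2-SVP in the gas phase. For the climb, the same saddle point gives a barrier in electronic energy above the minimum at the reactant end of the path in the gas phase of 88.3 kcal/mol at B3LYP-D3(BJ)/def2-SVP, 94.3 kcal/mol at M06-2X/def2-TZVP and 94.2 kcal/mol at ωB97M-V/def2-TZVP.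

B: Go through the items. Position.

A: On the position of the saddle point: the blind forecast that the transition state would be late holds: the transition state is late.

B: Barrier.

A: On the height: the blind forecast of 105.0 kcal/mol for the barrier in electronic energy above the minimum at the reactant end of the path at ωB97M-V/def2-TZVP//B3LYP-D3(BJ)/def2-SVP in the gas phase came out 10.8 kcal/mol too high.

B: The ring bond.

A: On C3-C4: the blind forecast of 2.10 Å for C3-C4 at the transition state came out 0.03 Å too short, which counts as a hit.

B: And the chain hydrogen.

A: On C3-H3: the forecast of 1.55 Å for C3-H3 came out 0.16 Å too short.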